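A: The bonds at stake can be read from `CCOC(=O)[C:6]1=[N:4][C@@H:2](C)[CH2:3]1>>CCOC(=O)[C:6](/[N:4]=[CH:2]\C)=[CH2:3]`. C3-C2 breaks, and no new bond forms between atoms that were apart.

B: And the other bonds of the ring?

A: C3-C6 rises to a double bond, N4-C2 rises to a double bond, and C6-N4 drops to a single bond.

B: Walk me through the left side as drawn.

A: It is a four-membered ring of C2, C3, C6 and N4. C6 carries the ethyl ester group and is double-bonded to N4. C2 carries the methyl group and one hydrogen, and C3 is a methylene carbon.

B: Where do the two bonds with the biggest changes lie in that ring?

A: C3 is bonded to C2 and C6, and N4 is bonded to C2 and C6. So C3-C2 and C6-N4 are opposite edges of the ring, and the remaining two edges are C3-C6 and N4-C2.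

B: And the right side?

A: An open chain runs from C3 through C6 and N4 to C2, with a double bond at each end and a single bond in the middle. C3 is now a terminal methylene carbon. The ester group stays on C6, and the methyl group stays on C2.

B: Does any hydrogen move?

A: None does. Both sides hold the same atoms, so the step is a ring opening in which nothing leaves and nothing joins. C2 is a stereocentre on the left and a doubly bonded carbon on the right.

B: What does it cost to pass from the ring to the chain?

A: Each number in a solvent rests on single points at the gas-phase geometries, in electronic energy at B3LYP-D3(BJ)/def2-SVP, and is set against the gas phase; the barrier is counted from the minimum at the reactant end of the path; up to 0.5 kcal/mol counts as about the same.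

B: For this ring opening the calculation gives a barrier of 37.3 kcal/mol in the gas phase.

A: Acetonitrile lowers the barrier by 0.1 kcal/mol in the conductor-like model and raises it by 0.9 kcal/mol in SMD: the first counts as about the same as in the gas phase.

B: Toluene leaves the barrier unchanged to the tenth of a kcal/mol in the conductor-like model and raises it by 0.9 kcal/mol in SMD: the first counts as about the same as in the gas phase.

A: In the conductor-like model the barrier comes out about the same in acetonitrile and in toluene: 0.1 kcal/mol apart.

B: The charges are IAO charges.

A: The labelled atoms are the four ring atoms as drawn, C2 with the methyl group, C3 the methylene carbon, C6 with the ester group and the nitrogen N4; at them C3-C2 breaks, C3-C6 and N4-C2 each rise to a double bond, and C6-N4 drops to a single bond.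

B: At the transition state the labelled atoms bear about as much charge, signs aside, as at the reactant end of the path.

A: Of every 100 steps computed alike whose labelled atoms bear about as much charge, signs aside, at the transition state, acetonitrile in the conductor-like model lowers the barrier in 48, leaves it about the same in 35 and raises it in 17: this step is one of the 35 with about the same barrier; in SMD acetonitrile raises this step's barrier.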